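`Clc1ccc([C:4]2=[CH:7][CH2:2][S:9][CH:3]=[CH:5]2)cc1`

A: A chlorophenyl group sits on C4, the ring carbon joined to C5 and C7. The step as drawn is `Clc1ccc([C:4]2=[CH:7][CH2:2][S:9][CH:3]=[CH:5]2)cc1>>Clc1ccc(/[C:4]([CH:7]=[CH2:2])=[CH:5]/[CH:3]=[S:9])cc1`.

B: And what sits next to the sulfur?

A: S9 is bonded to C3, which carries one hydrogen, and to C2, the methylene carbon. C2 is joined to C7, and C3 is joined to C5. The ring of the reactant has six members.

B: What changes?

A: S9-C2 breaks.

The step drawn here, read from left to right, is a six-electron ring opening of a 2H-thiopyran, in which the bond from sulfur to the saturated ring carbon breaks, to an open-chain thiocarbonyl compound with a cis middle double bond.

In the drawing, S9-C3 rises to a double bond, C2-C7 rises to a double bond and C4-C5 rises to a double bond; C7-C4 drops to a single bond and C5-C3 drops to a single bond.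

B: What would one expect from these structures alone? Take the course of the step.

A: The forecaster reasoned that one sigma bond breaking and none forming would mean a single transition state for the whole event. It expected no stepwise diradical route to compete.

B: And the position of that transition state?

A: The forecaster argued that a weak carbon-sulfur pi bond would replace a stronger sigma bond. It concluded that the open form should lie above the ring. That should place the transition state late, close in look to the open chain.

B: And the height of the climb?

A: The forecaster judged that the weak bond being broken would have to be weighed against the unfavourable thiocarbonyl group being formed. It reasoned that this balance would fix the barrier.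

B: Now the calculation.

A: Here the level is B3LYP-D3(BJ)/def2-SVP in the gas phase, energies are told in electronic energy and a barrier is measured from the minimum at the reactant end of the path, save where something else is named. Charges are IAO charges and bond orders are Wiberg bond orders in the IAO basis.

B: Where does S9-C2 stand near the start of the stretch in which the bonds change?

A: 1% into the stretch of the path in which the bonds change, the electronic energy at B3LYP-D3(BJ)/def2-SVP in the gas phase stands at 5.1 kcal/mol above the minimum at the reactant end of the path; S9-C2 is 1.97 Å long (bond order 0.94).

B: At what point is S9-C2 half changed?

A: S9-C2 is half changed at 49% of the stretch of the path in which the bonds change.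

B: Where does the transition state lie?

A: 71% of that stretch lies before the transition state. The blind forecast that the transition state would be late holds: judged by how far the bond change has come at the transition state, 78% (under 40% early, over 60% late), the transition state is late; the per cent of the stretch says where it lies on the way, which is another measure.

B: How high is the climb?

A: The calculation gives a barrier of 32.1 kcal/mol at ωB97M-V/def2-TZVP//B3LYP-D3(BJ)/def2-SVP in the gas phase, in electronic energy, above the minimum at the reactant end of the path. Beside it stands a barrier of 23.9 kcal/mol at B3LYP-D3(BJ)/def2-SVP in the gas phase, in electronic energy, above the minimum at the reactant end of the path. The blind forecast of 32.0 kcal/mol for the barrier in electronic energy above the minimum at the reactant end of the path at B3LYP-D3(BJ)/def2-SVP in the gas phase lies 8.1 kcal/mol over the calculated value.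

B: And the shape of the path?

A: The blind forecast that the path would run in one stage holds: along the path the bonds change in one stage.

B: How long is S9-C2 at the close of that stretch?

A: 99% into the stretch of the path in which the bonds change, the electronic energy at B3LYP-D3(BJ)/def2-SVP in the gas phase stands at 23.2 kcal/mol above the minimum at the reactant end of the path; S9-C2 is 2.88 Å long (bond order 0.13). The step as a whole carries a 21.8 kcal/mol reaction energy at B3LYP-D3(BJ)/def2-SVP in the gas phase, in electronic energy, between the minima at the two ends of the path.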